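Question: in `C[N+:2](C)([O-:7])[CH2:9]/[CH:6]=[CH:4]/c1ccccc1>>C[N:2](C)[O:7][C@H:4](c1ccccc1)[CH:6]=[CH2:9]`, which bonds are made and broken, where does this step stand in its class, and what margin belongs on a further step of that class?

As drawn, from left to right, this step is a [2,3]-Meisenheimer rearrangement of an allylic amine oxide.

C4-O7 has to form and C9-N2 has to break. On the left stands the amine oxide: N2 carries two methyl groups, O7 and the methylene carbon C9, with a formal positive charge on N2 and a formal negative charge on O7. C9 is bonded to C6, and C6 is joined by a trans double bond to C4, which bears a phenyl group and one hydrogen. The new C4-O7 bond ties the oxygen to the carbon at the other end of this three-carbon allyl unit from C9. On the right stands a neutral oxygen-substituted hydroxylamine, in which uncharged N2 has O7 and two methyl groups as its three partners. C4 is a stereocentre there, drawn as one enantiomer, with hydrogen, phenyl, O7 and C6 as its substituents. C4-C6 drops to a single bond and C6-C9 rises to a double bond, which makes C9 the terminal methylene of a vinyl group on C4.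

Each reaction energy is taken between the reactant and the product, each at its lowest located minimum; the comparison is of electronic energies in the gas phase; the two levels differ in how the energy is computed, not in the structures: the geometries are those of B3LYP-D3(BJ)/def2-SVP.

For this step the calculation gives a reaction energy of -12.2 kcal/mol at B3LYP-D3(BJ)/def2-SVP and of -10.2 kcal/mol at ωB97M-V/def2-TZVP: a shift of +2.0 kcal/mol.

Within the class, over 91 counted steps, the shift has a median of +3.3 kcal/mol, eight of ten from +1.3 kcal/mol to +4.1 kcal/mol; among those counted, this step lies inside that span.

For a further step of this class, add 3.3 kcal/mol to the value at B3LYP-D3(BJ)/def2-SVP, and the result estimates that step's reaction energy at ωB97M-V/def2-TZVP, allowing 2.0 kcal/mol, as far as that span reaches from the median; such a margin covers the move from one level to the other and says nothing of the error left at the second; a margin of more than half the median (2.0 kcal/mol on 3.3 kcal/mol) leaves the sign of the shift settled in eight cases of ten and its size open between +1.3 kcal/mol and +4.1 kcal/mol: what carries over is which way, not how far.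

Worked on this step, -12.2 kcal/mol plus 3.3 kcal/mol makes -8.9 kcal/mol; the value computed at ωB97M-V/def2-TZVP is -10.2 kcal/mol, a gap of 1.3 kcal/mol, inside the margin; without the median shift the two values lie 2.0 kcal/mol apart.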